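Only the drawing can be taken at face value, so start there. In `Clc1ccc([C:6]([CH:10]=[C:3]=[O:5])=[O:7])cc1`, C6 carries a chlorophenyl ring and the oxygen O7, C10 bears one hydrogen and links C6 to C3, and C3 is the ketene carbon, doubly bonded to O5. In `C[C:1]#[C:2]C`, each of the alkyne carbons C1 and C2 carries one methyl group. The step is drawn as `Clc1ccc([C:6]([CH:10]=[C:3]=[O:5])=[O:7])cc1.C[C:1]#[C:2]C>>C[c:1]1[o:7][c:6](-c2ccc(Cl)cc2)[cH:10][c:3](=[O:5])[c:2]1C`. As drawn, from left to right, this step is a [4+2] cycloaddition of an alpha-oxoketene with an alkyne to a 4H-pyran-4-one. Two bonds form, O7-C1 and C3-C2. The ring of the drawn product has six atoms.

From the structures one would expect the ketene carbon C3 to be strongly electrophilic and the natural point of first contact. The forecaster reasoned that the carbonyl oxygen O7 had low nucleophilicity toward an unpolarized alkyne carbon, so O7-C1 should lag behind C3-C2. The forecaster expected a single stage all the same, with no intermediate. It expected an early transition state, because the product ring was strongly stabilized and the ketene reactive. It also reasoned that an alkyne was a poorer partner than an electron-rich alkene, and it judged the barrier on those grounds.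

Each of these claims now goes before the calculation. What follows is electronic energy at B3LYP-D3(BJ)/def2-SVP in the gas phase wherever nothing else is named, with each barrier counted from the complex of the two partners. Bond orders are Wiberg bond orders in the IAO basis.

How far apart do C3 and C2 stand, and O7 and C1, near the start of the stretch? 2% into the stretch of the path in which the bonds change, the electronic energy at B3LYP-D3(BJ)/def2-SVP in the gas phase stands at 13.5 kcal/mol above the complex of the two partners; O7-C1 is 2.59 Å long (bond order 0.02), C3-C2 is 2.45 Å long (0.10).

Where, then, does the transition state lie? The transition state comes at 35% of the stretch of the path in which the bonds change. The blind forecast that the transition state would be early holds: judged by how far the bond changes have come at the transition state, 28% on average (under 40% early, over 60% late), the transition state is early; the per cent of the stretch says where it lies on the way, which is another measure.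

How high is that saddle point? The calculation offers a barrier of 26.7 kcal/mol in electronic energy above the complex of the two partners at ωB97M-V/def2-TZVP//B3LYP-D3(BJ)/def2-SVP in the gas phase. Beside it stands a barrier of 20.8 kcal/mol in electronic energy above the complex of the two partners at B3LYP-D3(BJ)/def2-SVP in the gas phase. The blind forecast of 22.0 kcal/mol for the barrier in electronic energy above the complex of the two partners at B3LYP-D3(BJ)/def2-SVP in the gas phase lies 1.2 kcal/mol over the calculated value and counts as a hit.

Which bond moves first, C3-C2 or O7-C1? The blind forecast that C3-C2 would change before O7-C1 along the path holds: along the path C3-C2 changes before O7-C1.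

And where on the stretch does each bond reach its midpoint? C3-C2 is half changed at 38% of the stretch of the path in which the bonds change; O7-C1 is half changed at 68% of that stretch.

Does an intermediate interrupt the way from C3-C2 to O7-C1? The blind forecast that the path would run in one stage holds: the path has a single stage.

What do O7-C1 and C3-C2 look like on the far side of the saddle point? 52% into the stretch of the path in which the bonds change, the electronic energy at B3LYP-D3(BJ)/def2-SVP in the gas phase stands at 18.3 kcal/mol above the complex of the two partners; O7-C1 is 2.22 Å long (bond order 0.27), C3-C2 is 1.65 Å long (0.72). At 52% of that stretch the path is not yet at its end: the energy there lies 71.8 kcal/mol above the minimum at the product end of the path. The whole step carries a -53.5 kcal/mol reaction energy in electronic energy between the minima at the two ends of the path at B3LYP-D3(BJ)/def2-SVP in the gas phase.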